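`CO[c:4]1[cH:1][cH:5]o[cH:7]1.CC[CH:8]=[O:9]`

At the saddle point the reacting atoms C5, C1, C4, C7, O9 and C8 form a ring of six atoms, and the approach is exo. Four of these atoms belong to the furan `COc1ccoc1`, labelled `CO[c:4]1[cH:1][cH:5]o[cH:7]1`: C5 and C7 are the two ring carbons next to the ring oxygen, C1 and C4 are the two carbons between them, and C4 bears the methoxy group. The remaining two atoms, C8 and O9, are the carbonyl carbon and the carbonyl oxygen of the aldehyde `CC[CH:8]=[O:9]`, whose ethyl group stands on C8. Written out with labels, the step is `CO[c:4]1[cH:1][cH:5]o[cH:7]1.CC[CH:8]=[O:9]>>CC[C@H:8]1[C@H:5]2O[C@H:7]([C:4](OC)=[CH:1]2)[O:9]1`.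

The drawn structures show what must happen. Two bonds form: C5-C8 closes between a furan carbon and the carbonyl carbon, and C7-O9 closes between the other carbon next to the ring oxygen and the carbonyl oxygen. In the same step C5-C1 drops to a single bond, C4-C7 drops to a single bond, C8-O9 drops to a single bond, and C1-C4 rises to a double bond. The product `CC[C@@H:8]1[O:9][C@@H:7]2O[C@H:5]1[CH:1]=[C:4]2OC` is bicyclic; the former ring oxygen of the furan bridges C5 and C7, and the methoxy group stays on C4, now at the remaining double bond.

All geometries, those of the saddle point and of the minima on both sides, were optimised at B3LYP-D3(BJ)/def2-SVP in the gas phase; the other levels are single points on these structures. How high is the barrier, what is the energy balance of the step, and how far does each number depend on the level chosen? For the convention, barriers are counted from the separated molecules; unless something else is named they are given in electronic energy, in the gas phase, at B3LYP-D3(BJ)/def2-SVP. The geometry's own level yields a barrier in electronic energy above the separated molecules at B3LYP-D3(BJ)/def2-SVP in the gas phase that comes to 25.4 kcal/mol. The balance of the step there is a reaction energy of 1.4 kcal/mol in electronic energy between the separate, relaxed molecules of the two sides at B3LYP-D3(BJ)/def2-SVP in the gas phase.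

What does the triple-zeta basis set with the same functional give? The single points lead to a barrier in electronic energy above the separated molecules at B3LYP-D3(BJ)/def2-TZVP//B3LYP-D3(BJ)/def2-SVP in the gas phase that comes to 28.3 kcal/mol, beside a reaction energy of 5.3 kcal/mol in electronic energy between the separate, relaxed molecules of the two sides at B3LYP-D3(BJ)/def2-TZVP//B3LYP-D3(BJ)/def2-SVP in the gas phase. As for the shift, set against B3LYP-D3(BJ)/def2-SVP, B3LYP-D3(BJ)/def2-TZVP//B3LYP-D3(BJ)/def2-SVP raises the barrier, counted from the separated molecules, by 2.9 kcal/mol, both in electronic energy in the gas phase.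

The next two levels keep the two basis sets and change the functional. With the split-valence basis set the result is a barrier in electronic energy above the separated molecules at PBE0-D3(BJ)/def2-SVP//B3LYP-D3(BJ)/def2-SVP in the gas phase that comes to 21.9 kcal/mol, with a reaction energy of -6.6 kcal/mol in electronic energy between the separate, relaxed molecules of the two sides at PBE0-D3(BJ)/def2-SVP//B3LYP-D3(BJ)/def2-SVP in the gas phase. Set against B3LYP-D3(BJ)/def2-SVP, PBE0-D3(BJ)/def2-SVP//B3LYP-D3(BJ)/def2-SVP lowers the barrier, counted from the separated molecules, by 3.6 kcal/mol, both in electronic energy in the gas phase. With the triple-zeta basis set the step has a barrier in electronic energy above the separated molecules at PBE0-D3(BJ)/def2-TZVP//B3LYP-D3(BJ)/def2-SVP in the gas phase that comes to 23.7 kcal/mol, beside a reaction energy of -4.3 kcal/mol in electronic energy between the separate, relaxed molecules of the two sides at PBE0-D3(BJ)/def2-TZVP//B3LYP-D3(BJ)/def2-SVP in the gas phase. Set against B3LYP-D3(BJ)/def2-SVP, PBE0-D3(BJ)/def2-TZVP//B3LYP-D3(BJ)/def2-SVP lowers the barrier, counted from the separated molecules, by 1.8 kcal/mol, both in electronic energy in the gas phase.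

A range-separated level comes next, with a barrier in electronic energy above the separated molecules at ωB97X-D/def2-SVP//B3LYP-D3(BJ)/def2-SVP in the gas phase that comes to 27.0 kcal/mol and a reaction energy of -2.8 kcal/mol in electronic energy between the separate, relaxed molecules of the two sides at ωB97X-D/def2-SVP//B3LYP-D3(BJ)/def2-SVP in the gas phase. Set against B3LYP-D3(BJ)/def2-SVP, ωB97X-D/def2-SVP//B3LYP-D3(BJ)/def2-SVP raises the barrier, counted from the separated molecules, by 1.6 kcal/mol, both in electronic energy in the gas phase.

The remaining level supplies a barrier in electronic energy above the separated molecules at M06-2X/6-31G(d)//B3LYP-D3(BJ)/def2-SVP in the gas phase that comes to 24.8 kcal/mol, along with a reaction energy of -6.5 kcal/mol in electronic energy between the separate, relaxed molecules of the two sides at M06-2X/6-31G(d)//B3LYP-D3(BJ)/def2-SVP in the gas phase. Set against B3LYP-D3(BJ)/def2-SVP, M06-2X/6-31G(d)//B3LYP-D3(BJ)/def2-SVP moves the barrier, counted from the separated molecules, by 0.6 kcal/mol, which counts as about the same, both in electronic energy in the gas phase.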